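`[CH3:6][OH:1].C[C:8](c1ccoc1)=[O:3]`

A methyl group and a furan ring flank the carbonyl carbon C8 in the reaction `[CH3:6][OH:1].C[C:8](c1ccoc1)=[O:3]>>[CH2:6]=[O:1].C[C@@H:8](c1ccoc1)[OH:3]`, and the alcohol carbon C6 carries three hydrogens and the hydroxyl oxygen O1. As drawn, from left to right, this step is an uncatalysed transfer of two hydrogens from an alcohol to a carbonyl group. Methanol, `[CH3:6][OH:1]`, is the molecule that gives up both hydrogens: H6 comes from C6 and H1 from O1. The two other hydrogens on C6 stay in place and take part in no bond change. The partner, `C[C:8](=[O:3])c1ccoc1`, is a ketone. Its furan ring has five members, four carbons and one oxygen, and is joined to C8 through a ring carbon one atom removed from the ring oxygen; this ring is the same on both sides of the arrow. C8 is double-bonded to O3, and neither atom bears a hydrogen. Two bonds must form and two must break. H6 passes from carbon to carbon: H6-C6 breaks and H6-C8 forms. H1 passes from oxygen to oxygen: O1-H1 breaks and H1-O3 forms. C6-O1 rises to a double bond, and C8-O3 drops to a single bond. All six changes belong to the same step, and no intermediate is drawn between the two sides. The new molecules are formaldehyde, `[CH2:6]=[O:1]`, in which C6 now bears two hydrogens and a double bond to O1, and the secondary alcohol `C[C@H:8]([OH:3])c1ccoc1`, in which C8 now bears the methyl group, the furan ring, the former H6 and the hydroxyl group of O3 and the former H1, four different groups drawn in one configuration. The geometries come from B3LYP-D3(BJ)/def2-SVP; the barriers, electronic energies in the gas phase, count from the separated molecules. From B3LYP-D3(BJ)/def2-SVP to B3LYP-D3(BJ)/def2-TZVP this step's barrier goes from 26.0 kcal/mol to 30.9 kcal/mol: by +4.9 kcal/mol. Over 123 steps of the class, computed alike, that change has a median of +5.5 kcal/mol; its middle eight tenths run from +4.4 kcal/mol to +6.3 kcal/mol: this step lies inside that span. For a next step of this class computed alike: add the class's median to the barrier at B3LYP-D3(BJ)/def2-SVP and allow for 1.1 kcal/mol: in eight of ten or more of these steps the sum lay that near the barrier at B3LYP-D3(BJ)/def2-TZVP. For this step the sum is 31.5 kcal/mol and the barrier at B3LYP-D3(BJ)/def2-TZVP 30.9 kcal/mol: 0.6 kcal/mol apart, within the allowance; taken as it is, the barrier at B3LYP-D3(BJ)/def2-SVP misses that at B3LYP-D3(BJ)/def2-TZVP by 4.9 kcal/mol; this step is one of the 123 steps counted.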